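`C=[C:2]1[O:3][C:5](=O)[C@:6]1(C)C(F)F`

The reactant has a four-membered ring with one oxygen atom in it. In that ring, C2 bears the exocyclic methylene group and is bonded to the ring oxygen O3. O3 links C2 to C5, the carbonyl carbon. C6 closes the ring between C5 and C2, and it carries a methyl group and a difluoromethyl group. Drawn with labels on the reacting atoms, the step is `C=[C:2]1[O:3][C:5](=O)[C@:6]1(C)C(F)F>>C=[C:2]=[O:3].C[C:6](C(F)F)=[C:5]=O`. As drawn, from left to right, this step is a [2+2] cycloreversion of a 4-alkylidene beta-lactone to two ketenes. On the right stand `C=[C:2]=[O:3]` and `C[C:6](=[C:5]=O)C(F)F`: O3 stays with C2, and C5 stays with C6. Two ring bonds break, C6-C2 and C5-O3. O3-C2 rises to a double bond, and C6-C5 rises to a double bond.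

The forecaster reasoned that C5-O3 would be the weakest bond of the ring and would lengthen first. It expected the lone pairs of O3 and the carbonyl group on C5 to help that stretching. The forecaster pictured a polarized structure at that stage, with negative charge on O3 and an acyl-cation-like C5. It expected C6-C2 to give way only after that, and it pictured a path in two stages. The forecaster reasoned that the transition state should sit past the midpoint, since the reaction should cost energy and the second bond should break late. The forecaster judged that the substituents at the quaternary centre would put the barrier under that of the unsubstituted parent.

What follows is electronic energy at B3LYP-D3(BJ)/def2-SVP in the gas phase wherever nothing else is named, with each barrier counted from the minimum at the reactant end of the path. Further, the bond orders are of Wiberg's kind, in the IAO basis. The bonds to watch are C6-C2 and C5-O3. 50% into the stretch of the path in which the bonds change, the electronic energy at B3LYP-D3(BJ)/def2-SVP in the gas phase stands at 47.0 kcal/mol above the minimum at the reactant end of the path; C6-C2 is 1.63 Å long (bond order 0.75), C5-O3 is 2.28 Å long (0.22).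

Where does the transition state lie? The transition state comes at 58% of the stretch of the path in which the bonds change. The blind forecast that the transition state would be late holds: judged by how far the bond changes have come, the transition state is late.

Do the two ring bonds change together or one after the other? The forecast that C5-O3 would change before C6-C2 along the path holds: along the path C6-C2 lags behind C5-O3. In the calculation, C5-O3 is half changed at 30% of the stretch of the path in which the bonds change, and C6-C2 is half changed at 67% of that stretch. On the form of the path, the blind forecast that the path would run in two stages does not hold: the path has a single stage.

The climb to the transition state appears as a barrier in electronic energy above the minimum at the reactant end of the path at ωB97M-V/def2-TZVP//B3LYP-D3(BJ)/def2-SVP in the gas phase that comes to 49.6 kcal/mol, next to a barrier in electronic energy above the minimum at the reactant end of the path at B3LYP-D3(BJ)/def2-SVP in the gas phase that comes to 47.9 kcal/mol. The blind forecast of 45.0 kcal/mol for the barrier in electronic energy above the minimum at the reactant end of the path at B3LYP-D3(BJ)/def2-SVP in the gas phase lies 2.9 kcal/mol under the calculated value.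

Past the transition state, the bonds to read again are C6-C2 and C5-O3. 99% into the stretch of the path in which the bonds change, the electronic energy at B3LYP-D3(BJ)/def2-SVP in the gas phase stands at 33.6 kcal/mol above the minimum at the reactant end of the path; C6-C2 is 2.45 Å long (bond order 0.09), C5-O3 is 2.78 Å long (0.02). At 99% of that stretch the path is not yet at its end: the energy there lies 10.6 kcal/mol above the minimum at the product end of the path. The calculation gives a reaction energy of 23.0 kcal/mol in electronic energy between the minima at the two ends of the path at B3LYP-D3(BJ)/def2-SVP in the gas phase.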